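`F/[CH:7]=[CH:3]/[CH:5]=[CH2:8].O=C1OC(=O)[CH:9]=[CH:6]1`

The forecaster reasoned from the fluorine on C7 before anything else. It thought that the fluorine would leave the four-carbon chain somewhat weaker as an electron source than an unsubstituted one. The forecaster judged the cyclic anhydride a strong taker of electrons, and it expected the barrier to stay within reach for that reason. It also expected the chain to pay a price for turning into the reactive shape, and it expected that price to add to the barrier. The weakened C7 end should, in the forecaster's view, push the barrier somewhat above what it thought usual for additions of this kind. For the two new bonds the forecaster argued that the fluorinated end would be the reluctant one. It expected C7-C9 to be the longer contact at the saddle point, and it expected C8-C6 to be the tighter one. The forecaster assumed a reaction that releases energy, and it expected a saddle point that comes early.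

What has to be known before any of this can be tested? To begin with, who is who: partner A is `[CH2:8]=[CH:5]/[CH:3]=[CH:7]/F`, which bears C3, C5, C7 and C8, and partner B is `O=C1[CH:6]=[CH:9]C(=O)O1`, which bears C6 and C9. The whole change is `F/[CH:7]=[CH:3]/[CH:5]=[CH2:8].O=C1OC(=O)[CH:9]=[CH:6]1>>O=C1OC(=O)[C@H:9]2[C@@H:7](F)[CH:3]=[CH:5][CH2:8][C@@H:6]12`. As drawn, C8-C6 forms and C7-C9 forms, which closes a new six-membered carbon ring fused to the anhydride ring. C5-C3 rises to a double bond. C8-C5 drops to a single bond, C3-C7 drops to a single bond, and C6-C9 drops to a single bond. The reacting atoms make a ring of six at the transition state, in the endo arrangement, and the path has a single stage.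

How close have the carbon ends come at the saddle point? The unsubstituted end is asked about at the start. The optimised structure has C8-C6 at 2.19 Å at the transition state. On this distance, the forecast of 2.20 Å for C8-C6 is 0.01 Å longer than the calculated value and counts as a hit. What of the end that carries the fluorine? There the geometry shows C7-C9 at 2.31 Å. The forecast of 2.36 Å for C7-C9 is 0.05 Å longer than the calculated value and counts as a hit. For scale, the finished ring has C8-C6 at 1.54 Å at the product end of the path and C7-C9 at 1.55 Å.

Which way does charge flow between the two molecules? The orbital energies speak to that: the gap from the HOMO of partner A to the LUMO of partner B at B3LYP-D3(BJ)/def2-SVP, 3.2 eV, is smaller than the gap from the HOMO of partner B to the LUMO of partner A at B3LYP-D3(BJ)/def2-SVP, 7.4 eV. A word on definitions is needed here: the bond orders are of Wiberg's kind, in the IAO basis and the charges are IAO charges, at B3LYP-D3(BJ)/def2-SVP. By that count, partner A has given up 0.20 e of charge at the transition state.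

How high is the climb? A convention has to be fixed before an energy means anything: barriers are counted from the separated molecules; unless something else is named they are given in electronic energy, in the gas phase, at M06-2X/def2-TZVP//B3LYP-D3(BJ)/def2-SVP. The answer depends on the functional and basis set used on the same geometries. One end of the range is a 4.7 kcal/mol barrier in electronic energy above the separated molecules at PBE0-D3(BJ)/def2-SVP//B3LYP-D3(BJ)/def2-SVP in the gas phase. With the bigger basis the same functional yields an 8.3 kcal/mol barrier in electronic energy above the separated molecules at PBE0-D3(BJ)/def2-TZVP//B3LYP-D3(BJ)/def2-SVP in the gas phase. The reference value of this account is a 12.7 kcal/mol barrier in electronic energy above the separated molecules at M06-2X/def2-TZVP//B3LYP-D3(BJ)/def2-SVP in the gas phase. Set against it, the blind forecast of 17.5 kcal/mol for the barrier in electronic energy above the separated molecules at M06-2X/def2-TZVP//B3LYP-D3(BJ)/def2-SVP in the gas phase lies 4.8 kcal/mol over the calculated value. The other side of the hill is described by a reaction energy in electronic energy between the separate, relaxed molecules of the two sides at M06-2X/def2-TZVP//B3LYP-D3(BJ)/def2-SVP in the gas phase that comes to -43.2 kcal/mol.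

Where along the way from reactants to product does the saddle point stand? Bond orders are the yardstick. For the unsubstituted end, C8-C6 has covered 36% of the way to its product bond order at the transition state. For the fluorinated end, C7-C9 has covered 29% of the way to its product bond order. The bonds of the old pi system can be asked too: the calculation finds C8-C5 with a bond order of 1.48 and C3-C7 with a bond order of 1.45. As to the position of the saddle point, the blind forecast that the transition state would be early holds: the saddle point is early.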